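`[H]/[O+:5]=[C-:1]/[C:7](=C)/[C:6](N)=N/C`

Student: If I quote a barrier for this rearrangement, how much does the number depend on the level at which it was evaluated?

Tutor: Start with the ring in which the bonds change. At the saddle point the reacting atoms C1, C6 and C7 form a ring of three atoms. To see what that ring does, read the reactant `[H]/[O+:5]=[C-:1]/[C:7](=C)/[C:6](N)=N/C`. C7 carries a terminal methylene group, the amidine carbon C6 and the carbon C1. C1 bears a formal negative charge and is drawn with a double bond to the protonated oxygen O5, which bears the formal positive charge. Now read the product `C=[C:7]=[C:1]([OH:5])/[C:6](N)=N/C`. The amidine carbon has moved over by one position: C6-C1 forms and C6-C7 breaks. In the drawing, C1-O5 drops to a single bond, and the oxygen ends as a plain hydroxyl group. C1-C7 rises to a double bond. C7 then holds two double bonds, one to the methylene carbon and one to C1, and the formal charges are gone.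

That is the step as the structures show it. Your question now splits in two. How high is the climb to the three-atom ring at the level that located the geometries? And how does the number move when other levels are applied to the same structures as single points?

An energy needs a convention, and I state it once: the level is B3LYP-D3(BJ)/def2-SVP in the gas phase and the energies are given in electronic energy, unless something else is named; a barrier is counted from the minimum at the reactant end of the path.

For the saddle point and the minima on both sides, the calculation gives a barrier in electronic energy above the minimum at the reactant end of the path at B3LYP-D3(BJ)/def2-SVP in the gas phase that comes to 28.1 kcal/mol. For the whole step it gives a reaction energy of -40.5 kcal/mol in electronic energy between the minima at the two ends of the path at B3LYP-D3(BJ)/def2-SVP in the gas phase.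

Now comes the second level, a single point on these structures. The calculation then gives a barrier in electronic energy above the minimum at the reactant end of the path at B3LYP/def2-SVP//B3LYP-D3(BJ)/def2-SVP in the gas phase that comes to 27.7 kcal/mol. As for the difference, in electronic energy in the gas phase, the change from B3LYP-D3(BJ)/def2-SVP to B3LYP/def2-SVP//B3LYP-D3(BJ)/def2-SVP moves the barrier, counted from the minimum at the reactant end of the path, by 0.4 kcal/mol, which counts as about the same. The energy of the step is then a reaction energy of -40.9 kcal/mol in electronic energy between the minima at the two ends of the path at B3LYP/def2-SVP//B3LYP-D3(BJ)/def2-SVP in the gas phase.

The third level changes both its functional and its basis set. Here the calculation gives a barrier in electronic energy above the minimum at the reactant end of the path at M06-2X/def2-TZVP//B3LYP-D3(BJ)/def2-SVP in the gas phase that comes to 29.1 kcal/mol, and for the step a reaction energy of -38.3 kcal/mol in electronic energy between the minima at the two ends of the path at M06-2X/def2-TZVP//B3LYP-D3(BJ)/def2-SVP in the gas phase. Set against the geometry's own level, in electronic energy in the gas phase, the change from B3LYP-D3(BJ)/def2-SVP to M06-2X/def2-TZVP//B3LYP-D3(BJ)/def2-SVP moves the barrier, counted from the minimum at the reactant end of the path, by 1.0 kcal/mol, which counts as about the same.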